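`Cc1ccc([C:2](=[CH2:4])/[CH:9]=[CH:8]\[CH3:5])cc1`

The bond to be made is H5-C4 and the bond to be broken is H5-C5, in this reaction: `Cc1ccc([C:2](=[CH2:4])/[CH:9]=[CH:8]\[CH3:5])cc1>>Cc1ccc(/[C:2]([CH3:4])=[CH:9]/[CH:8]=[CH2:5])cc1`. As drawn, from left to right, this step is a [1,5]-sigmatropic hydrogen shift.

Start on the left of the arrow, as you would with any drawing at the bench. The reactant, `[CH2:4]=[C:2](/[CH:9]=[CH:8]\[CH3:5])c1ccc(C)cc1`, is a neutral open-chain diene with a benzene ring attached to it. Its chain runs over five carbons, in the sequence C4, C2, C9, C8, C5. C4 is a methylene end, joined to C2 by a double bond. C9 and C8 make up the other double bond of the chain, and each of them carries one hydrogen. C5 is a methyl group on C8, and H5 is one of its three hydrogens. As drawn, C2 and C5 stand cis to each other across the C9-C8 double bond.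

Now look at what sits on the reacting atoms. C2, the second carbon of the chain, bears the benzene ring, and that ring has a methyl group para to C2. C4 and C5, the two carbons that trade H5, carry nothing but hydrogens and their links to the chain.

On the right of the arrow stands `[CH2:5]=[CH:8]/[CH:9]=[C:2](\[CH3:4])c1ccc(C)cc1`, an isomer of the reactant with the same chain and the same ring. C4 is now a methyl group on C2, and H5 is one of its hydrogens. C5 is now the methylene end, on C8. As drawn, C4 and C8 stand cis to each other across the C2-C9 double bond, and the benzene ring stands trans to C8.

The bookkeeping is short. One bond forms and one bond breaks, and the other changes lie along the chain. C5-C8 rises to a double bond, and C9-C2 rises to a double bond. C8-C9 drops to a single bond, and C2-C4 drops to a single bond. All of this happens in the same step. No bond of the benzene ring changes as drawn, and nothing enters or leaves.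

How far a bond has come means the share that it has made of its change in Wiberg bond order between the path's two ends; energies are electronic, at B3LYP-D3(BJ)/def2-SVP, in the gas phase, counted from the minimum at the reactant end of the path. 32.1 kcal/mol is the barrier, +0.1 kcal/mol the reaction energy. The saddle point in numbers: H5-C4 1.43 Å (bond order 0.46) and H5-C5 1.43 Å (bond order 0.46). On the mean the two forming and breaking bonds have come 50% of their way at the saddle point; the 508 steps of its class computed alike show a median of 49%, eight of ten between 47% and 51%: this step lies at the upper edge of that span, within a point of its end. Cut in two at their median reaction energy, -3.4 kcal/mol, these steps stand so: the half with the lower reaction energies has its saddle points at a median of 49%, the other half at 50%: within a point of each other: in this class the two halves do not part; this step is of the half with the higher reaction energies. Its class beside two others computed alike, in the order of their median reaction energies; each gives that median and the median of how far the bonds have come at the saddle points: 410 steps of the kind a 1,3-dipolar cycloaddition of a nitrile sulfide to an alkene: -33.6 kcal/mol, 27%; 45 steps of the kind a 1,3-dipolar cycloaddition of an azimine to an alkene: -26.9 kcal/mol, 39%; this step's own class, 508 steps: -3.4 kcal/mol, 49%. A next step of this step's class has 2 points to allow for around the class's median: eight of ten or more of its steps keep within that. At the more reliable ωB97M-V/def2-TZVP the median reaction energy for the 1,3-dipolar cycloaddition of a nitrile sulfide to an alkene would be about -44 kcal/mol in place of -33.6 kcal/mol.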